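In `c1c[n:9][c:3]([N:6]=[N+:5]=[N-:2])o1>>c1c[n:9]2[n:2][n:5][n:6][c:3]2o1` the one bond to be made is N9-N2, and the other bonds that change are C3-N6, N6-N5, N5-N2 and C3-N9, which change in order (in the Kekulé forms C3-N9 goes from double to single, while N5-N2 stays double and changes only in its computed order). The step drawn here, read from left to right, is an azide-tetrazole ring closure.

The reactant, `[N-:2]=[N+:5]=[N:6][c:3]1[n:9]cco1`, is an oxazole: a single five-membered ring that carries an azide chain. Going round the ring, one meets the oxygen, C3, N9 and then two ring carbons that each bear a hydrogen. C3 stands between the oxygen and N9, and it holds the chain through N6. From N6 the chain runs on through N5 to N2, with a double bond drawn at each of these two links. N5 carries a formal plus charge and N2 a formal minus charge. N2 is the open end of the chain, with N5 as its only neighbour. N9 has two neighbours, C3 and a ring carbon, and carries neither a hydrogen nor a group. The two atoms to be joined are therefore the end of the chain and the ring nitrogen beside the carbon that holds it. Nothing is lost from the molecule, no hydrogen moves, and no bond breaks as drawn.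

The product, `c1c[n:9]2[n:2][n:5][n:6][c:3]2o1`, has two fused five-membered rings that share C3-N9. The new ring is made of N9, N2, N5, N6 and C3, so it holds four nitrogens and one carbon. N9 now bears three ring bonds, and N2 has two neighbours. C3-N6 gains double-bond character, and the formal charges of the chain are gone. The oxygen and the two ring carbons keep their places in the original ring.

The geometries come from B3LYP-D3(BJ)/def2-SVP; the barriers, electronic energies in the gas phase, count from the reactant at its lowest located minimum. 30.1 kcal/mol at B3LYP/def2-SVP, 29.5 kcal/mol at B3LYP-D3(BJ)/def2-SVP: this step's barrier moves by -0.6 kcal/mol between the two. Eight of ten of the 355 steps of its class computed alike show a move between -1.0 kcal/mol and -0.5 kcal/mol, with a median of -0.6 kcal/mol: this step lies inside that span. Add the class's median to a barrier at B3LYP/def2-SVP: in eight of ten or more of these steps the sum lay within 0.4 kcal/mol of the barrier at B3LYP-D3(BJ)/def2-SVP; on a next step of the class allow for as much. For this step too the sum came within the allowance: 29.5 kcal/mol, 0.0 kcal/mol from its barrier at B3LYP-D3(BJ)/def2-SVP.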